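Which groups sit on the reacting atoms in `CC(C)/[CH:2]=[S+:7]/[O-:1].CCOC(=O)C[C:3]#[CH:6]>>CCOC(=O)C[C:3]1=[CH:6][C@@H:2](C(C)C)[S:7][O:1]1`? C2 carries an isopropyl group and a hydrogen, and it is double-bonded to S7, which carries O1. S7 is drawn with a positive charge and O1 with a negative one. C6 is the terminal carbon of the alkyne and bears a hydrogen. C3 carries a methylene, and that methylene bears the ethyl ester group.

As drawn, from left to right, this step is a 1,3-dipolar cycloaddition of a sulfine (a thiocarbonyl oxide) to an alkyne.

What has to change? C2-C6 forms, O1-C3 forms, C3-C6 drops to a double bond, and C2-S7 drops to a single bond. The drawn product carries a five-membered ring.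

What should such a step cost? The forecaster reasoned that the methylene would insulate the ester group from the triple bond, and it argued that the alkyne would be essentially unactivated. The isopropyl group on C2 should add a cost to the approach, and the alkyne should pay for bending toward the transition state. Both costs were expected to weigh on the barrier. Trading two pi bonds for two sigma bonds should make the step clearly downhill, but the weak sulfur-oxygen bond and the lost delocalization of the sulfine should hold the energy release back.

Any number needs a convention first: unless something else is named, an energy here is an electronic energy at ωB97M-V/def2-TZVP on geometries from B3LYP-D3(BJ)/def2-SVP in the gas phase, and a barrier is counted from the separated molecules. How high is the saddle point, then? The calculation gives a barrier in electronic energy above the separated molecules at ωB97M-V/def2-TZVP//B3LYP-D3(BJ)/def2-SVP in the gas phase that comes to 18.9 kcal/mol.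

The blind forecast of 24.0 kcal/mol for the barrier in electronic energy above the separated molecules at ωB97M-V/def2-TZVP//B3LYP-D3(BJ)/def2-SVP in the gas phase lies 5.1 kcal/mol over the calculated value.

Is bare electronic energy enough? With zero-point motion included, the step has a barrier in electronic energy with zero-point energy above the separated molecules at ωB97M-V/def2-TZVP//B3LYP-D3(BJ)/def2-SVP in the gas phase that comes to 20.0 kcal/mol. The enthalpy of activation is the enthalpy difference between the saddle point and the starting molecules, which adds vibrational, rotational and translational heat to the electronic energy. Here the step shows a barrier in enthalpy above the separated molecules at ωB97M-V/def2-TZVP//B3LYP-D3(BJ)/def2-SVP in the gas phase that comes to 19.5 kcal/mol.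

What remains to be asked of free energy? The harmonic treatment yields a barrier in free energy (harmonic, 1 atm) above the separated molecules at ωB97M-V/def2-TZVP//B3LYP-D3(BJ)/def2-SVP in the gas phase that comes to 33.5 kcal/mol. Treating the low modes after Grimme yields a barrier in free energy (low modes after Grimme, 1 atm) above the separated molecules at ωB97M-V/def2-TZVP//B3LYP-D3(BJ)/def2-SVP in the gas phase that comes to 34.3 kcal/mol. The standard state is still open. For the other standard state the calculation reports a barrier in free energy (harmonic, 1 M) above the separated molecules at ωB97M-V/def2-TZVP//B3LYP-D3(BJ)/def2-SVP in the gas phase that comes to 31.6 kcal/mol. That state with the Grimme treatment brings a barrier in free energy (low modes after Grimme, 1 M) above the separated molecules at ωB97M-V/def2-TZVP//B3LYP-D3(BJ)/def2-SVP in the gas phase that comes to 32.4 kcal/mol.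

From where should the count begin? The two partners form a complex, and counting from it the step has a barrier in electronic energy above the complex of the two partners at ωB97M-V/def2-TZVP//B3LYP-D3(BJ)/def2-SVP in the gas phase that comes to 25.8 kcal/mol. How far apart do the two zeros lie? Counted from the complex of the two partners the barrier in electronic energy at B3LYP-D3(BJ)/def2-SVP in the gas phase is 12.5 kcal/mol higher than counted from the separated molecules. Keep basis-set superposition in mind: with a double-zeta basis, partners that sit close use each other's basis functions, so the complex and the saddle point both come out a few kcal/mol too low relative to the separated molecules.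

Where does the step lead? The path has a reaction energy of -49.4 kcal/mol in electronic energy between the minima at the two ends of the path at ωB97M-V/def2-TZVP//B3LYP-D3(BJ)/def2-SVP in the gas phase. The same path has a reaction energy of -57.3 kcal/mol in electronic energy between the minima at the two ends of the path at B3LYP-D3(BJ)/def2-SVP in the gas phase. The step has a reaction energy of -56.3 kcal/mol in electronic energy between the separate, relaxed molecules of the two sides at ωB97M-V/def2-TZVP//B3LYP-D3(BJ)/def2-SVP in the gas phase.

The blind forecast of -31.0 kcal/mol for the reaction energy in electronic energy between the separate, relaxed molecules of the two sides at ωB97M-V/def2-TZVP//B3LYP-D3(BJ)/def2-SVP in the gas phase lies 25.3 kcal/mol over the calculated value.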